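What did the forecaster make of the structures at first sight? The forecaster thought of an ethyl carbon that would shift from a positively charged nitrogen onto the oxide oxygen next door. It reasoned that the oxygen already sits on that nitrogen, so the migrating carbon would have to bridge both atoms at once.

What do the drawings themselves say? The reactant is `C[C:1](=O)[N+:8](N)([O-:3])[CH2:9]C` and the product is `C[C:1](=O)[N:8](N)[O:3][CH2:9]C`. N8 carries a formal positive charge and O3 a formal negative charge in the reactant, and the product is drawn without formal charges. Between the two drawings C9-O3 forms and C9-N8 breaks. C9, N8 and O3 make up a ring of three atoms at the saddle point.

How long did the forecaster expect the two partial bonds to be? The forecaster reasoned that the nitrogen-oxygen bond is short, so both contacts to the bridging carbon would have to be stretched and close to each other in length. It expected the breaking bond to nitrogen to be slightly the shorter of the two.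

Where did the forecaster put the transition state? The forecaster argued that a strongly downhill step should pull the saddle point toward the reactant. It reasoned that the three-membered geometry would hold the two partial bonds alike, so it guessed a central transition state.

What height did the forecaster expect? The forecaster pictured the oxide oxygen as an internal nucleophile and the nitrogen as a leaving group that would depart with the electron pair. It thought that the acetyl group would take up the released lone pair, and that the amino group would help as well. The forecaster concluded that these helpers should bring the barrier down, while the front-side three-centre geometry would keep it considerable.

What does the saddle point look like in the calculation? It shows lengths of 2.01 Å for C9-O3 and 1.93 Å for C9-N8 at the transition state.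

How far has each bond changed there? A word on terms: by bond order is meant the Wiberg bond order in the IAO basis, by charge the IAO charge, at B3LYP-D3(BJ)/def2-SVP on the data set's geometries. The calculation gives a bond order of 0.33 for C9-O3 at the transition state and a bond order of 0.40 for C9-N8. On the shares of change: C9-O3 has made 31% of its change in bond order, and C9-N8 has made 56% of its change in bond order. On the average of both: the two forming and breaking bonds have made 44% of their change in bond order on average.

How high is the step? On the convention: energies are given in electronic energy at B3LYP-D3/TZVP in the gas phase, unless something else is named, and a barrier is counted from the reactant as the data set optimised it on its own. The energies are the RGD1 data set's own, at B3LYP-D3/TZVP; the set assigned the saddle point to this reaction with a trained classifier and reports no path followed from it at a DFT level; bond orders and charges are ours, at B3LYP-D3(BJ)/def2-SVP on the data set's geometries. The calculation gives a barrier of 56.7 kcal/mol in electronic energy at B3LYP-D3/TZVP in the gas phase (above the reactant as the data set optimised it on its own). For the two sides it gives a reaction energy of -20.2 kcal/mol in electronic energy at B3LYP-D3/TZVP in the gas phase (between the molecules of the two sides, each as the data set optimised it on its own). The way back has a reverse barrier of 76.9 kcal/mol in electronic energy at B3LYP-D3/TZVP in the gas phase (above the product as the data set optimised it on its own).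

What became of the two lengths? On the forming bond: the blind forecast of 2.05 Å for C9-O3 at the transition state came out 0.04 Å too long, which counts as a hit. On the breaking bond: the forecast of 2.00 Å for C9-N8 came out 0.07 Å too long, which counts as a hit.

And the place of the saddle point? Here the blind forecast that the transition state would be central holds: the transition state is central.

And the height? Here the blind forecast of 31.0 kcal/mol for the barrier in electronic energy at B3LYP-D3/TZVP in the gas phase (above the reactant as the data set optimised it on its own) came out 25.7 kcal/mol too low.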